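At the reactant end of the path every bond is as drawn on the left of this reaction: `[CH:8]#[N+:1][CH2-:9].COc1cccc([C:5]#[C:4]C)c1>>COc1cccc([C:5]2=[C:4](C)[CH2:9][N:1]=[CH:8]2)c1`. The ylide `[CH:8]#[N+:1][CH2-:9]` is a chain of three heavy atoms. C8 carries one hydrogen and is bound to N1 by a triple bond, N1 bears the formal positive charge, and C9, a methylene end joined to N1 by a single bond, bears the formal negative charge. The alkyne `COc1cccc([C:5]#[C:4]C)c1` holds the triple bond C5-C4. C5 is attached to a benzene ring, which carries a methoxy group in the meta position, and C4 carries a methyl group. Both substituents stay on their carbons in the product `COc1cccc([C:5]2=[C:4](C)[CH2:9][N:1]=[CH:8]2)c1`. Two bonds form, C8-C5 and C9-C4. C8 and C9 are the two ends of the ylide and C5 and C4 the two carbons of the alkyne, so a ring closes. The product holds a five-membered ring with one nitrogen atom in it. In the drawing, C5 and C4 are now joined by a double bond, C8 is doubly bound to N1, and the molecule is neutral.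

The step drawn here, read from left to right, is a 1,3-dipolar cycloaddition of a nitrile ylide to an alkyne.

The path is followed here through the stretch in which the bonds change. The bond orders are of Wiberg's kind, in the IAO basis. Barriers are counted from the complex of the two partners; unless something else is named they are given in electronic energy, in the gas phase, at B3LYP-D3(BJ)/def2-SVP. Where on that stretch does the transition state lie? The transition state lies at 26% of the stretch of the path in which the bonds change. The atoms to look at there are C8 and C5, and C9 and C4. 26% into the stretch of the path in which the bonds change, the electronic energy at B3LYP-D3(BJ)/def2-SVP in the gas phase stands at 16.7 kcal/mol above the complex of the two partners; C8-C5 is 2.49 Å long (bond order 0.19), C9-C4 is 2.40 Å long (0.23). How high is the transition state? The calculation gives a 16.7 kcal/mol barrier in electronic energy above the complex of the two partners at B3LYP-D3(BJ)/def2-SVP in the gas phase. Beside it stands a 17.3 kcal/mol barrier in electronic energy above the complex of the two partners at ωB97M-V/def2-TZVP//B3LYP-D3(BJ)/def2-SVP in the gas phase. How far have the two forming bonds come at the transition state, taken as a pair? The two forming bonds have made 20% of their change in bond order at the transition state, on average: by that measure (under 40% early, over 60% late) it is early; where it lies on the way, in per cent of the stretch, is another measure. The path runs in one stage. What do C8-C5 and C9-C4 look like on the product side of the transition state? 98% into the stretch of the path in which the bonds change, the electronic energy at B3LYP-D3(BJ)/def2-SVP in the gas phase stands at 63.1 kcal/mol below the complex of the two partners; C8-C5 is 1.62 Å long (bond order 0.99), C9-C4 is 1.58 Å long (0.98). At 98% of that stretch the path is not yet at its end: the energy there lies 19.5 kcal/mol above the minimum at the product end of the path. The step has a reaction energy in electronic energy between the minima at the two ends of the path at B3LYP-D3(BJ)/def2-SVP in the gas phase that comes to -82.6 kcal/mol.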